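For the step `[CH2:8]=[S+:1][O-:3].C=CC(=O)[CH:4]=[CH2:5]>>C=CC(=O)[C@H:4]1[O:3][S:1][CH2:8][CH2:5]1`, how high is the barrier, how long are the two forming bonds at the transition state, and where on the path does that transition state stand?

The forecaster could see only the structures, the bonds that change and the question; it could see no number of the calculation. As drawn, from left to right, this step is a 1,3-dipolar cycloaddition of a sulfine (a thiocarbonyl oxide) to an alkene. Partner A is `[CH2:8]=[S+:1][O-:3]`, which bears S1, O3 and C8, and partner B is `C=CC(=O)[CH:4]=[CH2:5]`, which bears C4 and C5.

The drawn structures settle the connectivity. C8-C5 and O3-C4 are the two bonds that form. C8-S1 drops to a single bond, and so does C5-C4. The ring of the product holds five atoms: C4, O3, S1, C8 and C5. The carbonyl carbon on C4 keeps the second vinyl group as drawn. The path treated here is exo, and five reacting atoms form the ring of its transition state. It is also s-cis: the non-reacting carbonyl group on C4 has its oxygen on the same side of its bond to C4 as the double bond C5-C4.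

The forecaster thought of the sulfine as the dipole and of one vinyl group of partner B as the dipolarophile. It reasoned that C8 would carry the nucleophilic character. The forecaster reasoned that C5 would be electron-poor as the carbon beta to the ketone. The strongest interaction should therefore be the one between C8 and C5. O3-C4 should lag because C4 would be the less electrophilic carbon and oxygen would be a reluctant nucleophile. The forecaster pictured C8-C5 as the shorter of the two forming contacts and O3-C4 as still long. Both forming bonds should stand far from their final lengths, and partner B should be only beginning to pyramidalize. The forecaster concluded that the transition state would be early. For the energy, the forecaster judged the sulfine to be only a moderately reactive dipole. It judged partner B to be only modestly activated. It reasoned that counting from the complex would put the barrier above the value from separated partners.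

Now to the computed structure. The optimised transition state has C8-C5 measuring 2.06 Å at the transition state. The forecast of 2.22 Å for C8-C5 was 0.16 Å too long. The second new bond appears with O3-C4 measuring 2.44 Å. The forecast of 2.52 Å for O3-C4 was 0.08 Å too long, which counts as a hit. The ring of the product then carries C8-C5 measuring 1.54 Å at the product end of the path and O3-C4 measuring 1.42 Å.

How far have the bonds come? Here by bond order is meant the Wiberg bond order in the IAO basis, by charge the IAO charge, at B3LYP-D3(BJ)/def2-SVP. The saddle point carries C8-C5 with a bond order of 0.47 at the transition state and O3-C4 with a bond order of 0.22. The other bonds of the ring stand at C8-S1 with a bond order of 1.31, C5-C4 with a bond order of 1.48 and S1-O3 with a bond order of 1.21. Against the whole path, C8-C5 has made 46% of its change in bond order, and O3-C4 has made 22% of its change in bond order. On average the two forming bonds stand at 34% of their change in bond order. The blind forecast that the transition state would be early holds: the transition state is early.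

On the course of the step, the path has a single stage, with a synchronicity of 0.65 at the transition state. Along the path C8-C5 changes before O3-C4. The charge at one terminus of partner A runs from -0.55 e on C8 at the reactant end of the path to -0.43 e on C8 at the transition state. At the other terminus it runs from -0.78 e on O3 at the reactant end of the path to -0.71 e on O3 at the transition state. The two molecules meet at the saddle point with a net charge of -0.02 e on partner A at the transition state and a net charge of 0.02 e on partner B at the transition state.

The energy comes next, and unless something else is named, an energy here is an electronic energy at ωB97M-V/def2-TZVP on geometries from B3LYP-D3(BJ)/def2-SVP in the gas phase, and a barrier is counted from the complex of the two partners. Bending the sulfine into its transition state shape costs an electronic distortion energy of partner A of 11.4 kcal/mol at B3LYP-D3(BJ)/def2-SVP in the gas phase. The alkene side of the pair needs an electronic distortion energy of partner B of 7.5 kcal/mol at B3LYP-D3(BJ)/def2-SVP in the gas phase. Against these two costs stands an electronic interaction energy of -16.0 kcal/mol between the two distorted partners at the transition state at B3LYP-D3(BJ)/def2-SVP in the gas phase. The 11.4 kcal/mol of electronic energy to distort partner A, the 7.5 kcal/mol of electronic energy to distort partner B and the electronic interaction energy of -16.0 kcal/mol between them add up to the barrier of 2.9 kcal/mol in electronic energy above the separated molecules at B3LYP-D3(BJ)/def2-SVP in the gas phase. The step as a whole comes to a -30.8 kcal/mol reaction energy in electronic energy between the minima at the two ends of the path at ωB97M-V/def2-TZVP//B3LYP-D3(BJ)/def2-SVP in the gas phase. For the height asked about in the question, the calculation gives a barrier in electronic energy above the complex of the two partners at ωB97M-V/def2-TZVP//B3LYP-D3(BJ)/def2-SVP in the gas phase that comes to 20.7 kcal/mol. The blind forecast of 16.0 kcal/mol for the barrier in electronic energy above the complex of the two partners at ωB97M-V/def2-TZVP//B3LYP-D3(BJ)/def2-SVP in the gas phase was 4.7 kcal/mol too low.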